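Notes to self on one forecast-versus-calculation case. What the forecaster could see: the two reactants `C[N:3](O)[C:9](=O)O` and `C[CH2:8]C`, the two products `C[CH:8](C)[C:9](=O)O` and `C[NH:3]O`, and the list of bonds that change. What it could not see: any length, any bond order, any energy from the calculation.

Reading the drawn structures myself. C8 is the middle carbon of propane and carries H8. C9 is the carboxyl carbon of the other reactant and is bonded to N3, which also bears a methyl group and a hydroxyl group. Between reactants and products, C8-C9 forms and H8-N3 forms, while C8-H8 breaks and N3-C9 breaks. The four reacting atoms C8, H8, N3 and C9 make up a ring of four atoms at the transition state.

Now the forecast, shortened. The forecaster reasoned that a four-membered exchange of this kind would be electronically unfavourable. It reasoned that the alkane bond is neither acidic nor polarised, and that C8 would have to take on five-coordinate character. From this it expected a very costly climb. The forecaster thought that some features should ease it. In the forecaster's view the hydroxyl group on N3 should make the nitrogen fragment a fair leaving group. It thought that C9 could take on acylium-like character supported by its own hydroxyl group. The forecaster argued that a secondary carbon would tolerate partial charge or radical character better than a primary one would.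

On the look of the transition state, the forecaster reasoned that the bonds traded should be of roughly equal worth, so that the step would come out close to thermoneutral. It inferred that the transition state should therefore be central. For the geometry the forecaster pictured H8 as roughly shared between C8 and N3, so that C8-H8 would be clearly stretched. It expected the new carbon-carbon contact to be slow to develop, so that C8-C9 should stand well beyond a normal single bond.

The RGD1 data set gives the saddle point and the energies: electronic energies at B3LYP-D3/TZVP in the gas phase, each side as the set optimised it, each molecule on its own. Ours, on the set's geometries, are the bond orders (Wiberg, IAO basis) and the IAO charges, at B3LYP-D3(BJ)/def2-SVP. The set assigned the saddle point to this reaction with a trained classifier, and it reports no path followed from it at a DFT level.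

Geometry of the four-atom ring comes next in my notes. For the breaking bond to hydrogen, the optimised saddle point has a C8-H8 distance of 1.49 Å at the transition state. On that stretch, the forecast of 1.35 Å for C8-H8 is 0.14 Å shorter than the calculated value and counts as a hit. The hydrogen's other contact shows up as an H8-N3 distance of 1.24 Å, and beside it stands an N3-C9 distance of 1.56 Å. For the new carbon-carbon bond the structure shows a C8-C9 distance of 2.17 Å. The forecast of 2.00 Å for C8-C9 is 0.17 Å shorter than the calculated value.

Next question: how far has each bond changed in this one picture? For the two breaking bonds, C8-H8 stands at 69% of its change in bond order, and N3-C9 stands at 35% of its change in bond order. The bond orders themselves are worth keeping: the bond order of C8-H8 at the transition state, 0.29, is smaller than that of N3-C9, 0.78. For the two forming bonds, H8-N3 stands at 51% of its change in bond order at the transition state, and C8-C9 stands at 36% of its change in bond order. Two pairwise facts to remember: C8-H8 is further along than C8-C9 at the transition state, and C8-H8 is further along than N3-C9 at the transition state. Over the whole ring, on average the four forming and breaking bonds stand at 48% of their change in bond order at the transition state. As a measure of evenness I also note a synchronicity of 0.83 at the transition state. Regarding where the saddle point sits between the two sides, the blind forecast that the transition state would be central holds: the saddle point is central.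

Energies close these notes. The balance between the two sides is a reaction energy of 3.8 kcal/mol. For the back reaction there is a reverse barrier above the separate products that comes to 71.2 kcal/mol. In the forward direction the data set has a barrier of 75.0 kcal/mol above the separate reactants. As for the height, the blind forecast of 88.0 kcal/mol for the barrier lies 13.0 kcal/mol over the calculated value.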